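`CC(C)(C)[N+:1](=[CH2:4])[O-:7].OC[C:3]#[CH:9]>>CC(C)(C)[N:1]1[CH2:4][C:3](CO)=[CH:9][O:7]1`

`CC(C)(C)[N+:1](=[CH2:4])[O-:7].C[C:3]#[CH:9]>>CC(C)(C)[N:1]1[CH2:4][C:3](C)=[CH:9][O:7]1`

Taken from left to right as drawn, the one reaction is a 1,3-dipolar cycloaddition of a nitrone to an alkyne and so is the other.

Same in both members: the nitrone on the left-hand side, with a tert-butyl group on N1, a double bond C4-N1 to the methylene carbon C4, and O7 on N1, where N1 is formally positive and O7 formally negative. Its partner on that side is a terminal alkyne with the triple bond C3-C9 and a hydrogen on C9. The right-hand side of each is one neutral molecule, a five-membered ring made of N1, C4, C3, C9 and O7. Two bonds are new there, C4-C3 and O7-C9, the same pair in both members. C4-N1 drops to a single bond, and C3-C9 is triple on the left and double on the right. Both formal charges are gone. The one changed group is the substituent on C3: a hydroxymethyl group in the hydroxymethyl member, a methyl group in the methyl member. On the left-hand side it sits on the alkyne carbon C3, on the right-hand side on the ring carbon C3. On both sides, then, it is bonded directly to an atom whose bonds change.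

A reaction energy is, for both members, the difference between the separate, relaxed molecules of the two sides, left-hand side subtracted from right-hand side; reactants and products keep their gas-phase structures, and the solvent model is applied to these in a single-point calculation; two reaction energies within 1.0 kcal/mol of each other are too close to call; otherwise the more negative one is named as the lower; the four reaction energies are electronic energies, computed at B3LYP-D3(BJ)/def2-SVP.

For the reaction energy in the gas phase the calculation returns -51.3 kcal/mol for the hydroxymethyl member and -47.1 kcal/mol for the methyl member: a difference of 4.2 kcal/mol, and the hydroxymethyl member lies lower.

In a conductor-like polarizable continuum model of toluene the reaction energy of the hydroxymethyl member is -48.7 kcal/mol and that of the methyl member -44.3 kcal/mol: the hydroxymethyl member is lower in reaction energy by 4.4 kcal/mol.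

The methyl member's reaction energy less the hydroxymethyl member's equals the energy of an exchange on paper, in which the methyl member's reaction runs forwards and the hydroxymethyl member's backwards.

Putting the conductor-like model of toluene in place of the gas phase shifts the hydroxymethyl member's reaction energy by +2.6 kcal/mol and the methyl member's by +2.8 kcal/mol: the difference goes from +4.2 kcal/mol to +4.4 kcal/mol, a change of 0.2 kcal/mol.

From 307 reactions of this class 301 pairs were formed and counted: this change of medium shifts a reaction energy by 2.9 kcal/mol and the difference within a pair by 0.2 kcal/mol, median sizes; in eight pairs out of ten the difference changes by at most 0.5 kcal/mol; of 193 pairs with a lower member in the gas phase, that member is still the lower in the conductor-like model of toluene in 183, the other one in none, and the call is too close in 10; this pair was itself counted.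

In the case of one more pair from this class, no correction is applied: the difference in the gas phase is taken over in the conductor-like model of toluene, and eight times out of ten that misses by 0.5 kcal/mol or less; the lower member stays the lower in 183 of 193 pairs that can be ranked; the 0.2 kcal/mol of a difference compares with 2.9 kcal/mol for a reaction energy on its own: at least double; agreement between the two settings is counted; the accuracy of the continuum model is a separate matter.

This pair: a change of 0.2 kcal/mol in the difference, within the 0.5 kcal/mol that covers eight pairs in ten; the ranking is the same both times: the hydroxymethyl member lies lower in the gas phase and in the conductor-like model of toluene.

How often such an estimate holds was counted on some computed cases of the class; for further cases it may hold less often.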